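At the reactant end of the path, before any bond has started to change, there is one neutral molecule and no partner, and the step ends in one neutral molecule as well. With labels on the reacting atoms, the reaction is drawn as `C/[N:1]=[C:7](\C)[O:3][c:5]1cccc(Cl)c1>>C[N:1]([C:7](C)=[O:3])[c:5]1cccc(Cl)c1`. The step drawn here, read from left to right, is a Chapman rearrangement.

The reactant is an aryl imidate. Its central carbon, C7, carries three groups: a methyl group, the oxygen O3 and, through a double bond, the nitrogen N1. Besides that double bond, N1 bears one methyl group and nothing else. O3 joins C7 to the ring, with a single bond to each side, and the ring atom that it holds is C5. This ring is a benzene ring of six carbons with one chlorine atom on it. C5 carries no hydrogen. Both ring carbons directly next to C5 bear hydrogen, so neither position beside the reacting carbon has a substituent. The chlorine stands meta to C5, on a ring carbon separated from C5 by one of those two hydrogen-bearing carbons.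

The product is a tertiary amide. N1 now holds three carbons by single bonds: its methyl group, the ring carbon C5 and C7. C7 has become a carbonyl carbon, with its methyl group, N1 and a double bond to O3. The two structures are isomers: no atom enters or leaves, no hydrogen moves, and neither side carries a formal charge.

Reading one structure against the other gives the changes at the four reacting atoms. The C5-N1 bond forms. The C5-O3 bond breaks. The O3-C7 bond rises to a double bond. The C7-N1 bond drops to a single bond. One bond therefore forms and one breaks, while two others change their order. The aryl group moves from O3 to N1 with its ring intact, so C5 exchanges one neighbour for another. C7 stays bonded to both N1 and O3 from end to end of the step. The two methyl groups and the chlorine atom keep their places on C7, N1 and the ring.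

A bond's progress is the share made of its change in Wiberg bond order from end to end of the path; the energies, electronic, in the gas phase, at B3LYP-D3(BJ)/def2-SVP, count from the minimum at the reactant end of the path. The step has a barrier of 39.7 kcal/mol and a reaction energy of -18.9 kcal/mol. The saddle point in numbers: C5-N1 1.81 Å (bond order 0.52) and C5-O3 1.68 Å (bond order 0.59). On the mean the two forming and breaking bonds have come 45% of their way at the saddle point; the 111 steps of its class computed alike show a median of 46%, eight of ten between 45% and 47%: this step lies at the lower edge of that span, within a point of its end. Up to a reaction energy of -18.7 kcal/mol, their median, these steps make up the more downhill half, with saddle points at a median of 46%; the other half at 46%: within a point of each other: in this class the two halves do not part; this step is of the more downhill half. Three classes, computed alike and ordered by their median reaction energies, each with that median and, behind it, the median of how far the bonds have come at its saddle points: a 1,3-dipolar cycloaddition of a nitrile sulfide to an alkene, 662 steps: -34.8 kcal/mol, 27%; this step's class, 111 steps: -18.7 kcal/mol, 46%; a Nazarov cyclisation, 48 steps: -4.2 kcal/mol, 43%. Within one point of the median of this step's class: there lie eight of ten or more of its steps, and so much a next step of the class has to allow for. At the more reliable ωB97M-V/def2-TZVP the median reaction energy for the 1,3-dipolar cycloaddition of a nitrile sulfide to an alkene would be about -45 kcal/mol in place of -34.8 kcal/mol.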